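`[CH2:6]=[NH+:5][CH2-:8].Fc1cc(F)cc([C:4]#[CH:2])c1`

Read off the structures as drawn, the alkyne carbon C4 carries an aryl ring with two fluorine atoms, C2 carries a hydrogen, and N5 stands between the two methylene ends C6 and C8: `[CH2:6]=[NH+:5][CH2-:8].Fc1cc(F)cc([C:4]#[CH:2])c1>>Fc1cc(F)cc([C:4]2=[CH:2][CH2:6][NH:5][CH2:8]2)c1`. The step drawn here, read from left to right, is a 1,3-dipolar cycloaddition of an azomethine ylide to an alkyne. Partner A is `[CH2:6]=[NH+:5][CH2-:8]`, which bears N5, C6 and C8, and partner B is `[CH:2]#[C:4]c1cc(F)cc(F)c1`, which bears C2 and C4. Two bonds form, C6-C2 and C8-C4. C2-C4 drops to a double bond and C6-N5 drops to a single bond. The product ring holds five atoms: N5, C6, C2, C4 and C8, with the aryl ring on C4.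

The forecaster reasoned that partner A would donate into the empty orbital of partner B. It expected the fluorinated aryl ring on C4 to lower that orbital and so to trim the barrier above the complex of the two partners. The forecaster reasoned that the open end C2 should carry the larger coefficient of that orbital. C4 should be shielded by the aryl ring, and any charge developing there should spread into that ring. The forecaster concluded that C6-C2 should be further along than C8-C4 at the transition state, and that C6-C2 should be the shorter of the two there.

The reacting atoms of the optimised structure form a ring of five atoms, with 2.45 Å for C6-C2 and 2.66 Å for C8-C4 at the transition state. The finished ring has a C6-C2 distance of 1.51 Å at the product end of the path and a C8-C4 distance of 1.52 Å. On the distance to C2, the blind forecast of 2.25 Å for C6-C2 at the transition state is 0.20 Å shorter than the calculated value. The forecast of 2.48 Å for C8-C4 is 0.18 Å shorter than the calculated value. Charges are IAO charges and bond orders are Wiberg bond orders in the IAO basis, at B3LYP-D3(BJ)/def2-SVP. How far have the bonds changed? The bond order of C6-C2 at the transition state, 0.22, is larger than that of C8-C4, 0.14. The blind forecast that C6-C2 would be further along than C8-C4 at the transition state has the numbers leaning in its favour: they put C6-C2 ahead, though not by enough on every measure for a firm call. Of the bonds already present, the structure shows a bond order of 2.62 for C2-C4 at the transition state, a bond order of 1.34 for C6-N5 and a bond order of 1.41 for N5-C8. Where between the two ends of the path does this structure lie? On average the two forming bonds stand at 15% of their change in bond order, and the saddle point is early. The path runs in one stage. In the charge balance, partner A has given up 0.18 e of charge at the transition state, and partner B has taken up 0.18 e of charge at the transition state.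

For the energy profile, energies are given in electronic energy at ωB97M-V/def2-TZVP//B3LYP-D3(BJ)/def2-SVP in the gas phase, unless something else is named, and a barrier is counted from the complex of the two partners. What does it cost to bend each partner into shape? The electronic distortion energy of partner A at B3LYP-D3(BJ)/def2-SVP in the gas phase, 3.3 kcal/mol, and that of partner B, 4.2 kcal/mol, are about the same. The two bent partners then meet with an electronic interaction energy of -10.6 kcal/mol between the two distorted partners at the transition state at B3LYP-D3(BJ)/def2-SVP in the gas phase. The calculation arrives at a 2.8 kcal/mol barrier in electronic energy above the complex of the two partners at ωB97M-V/def2-TZVP//B3LYP-D3(BJ)/def2-SVP in the gas phase. The blind forecast of 9.5 kcal/mol for the barrier in electronic energy above the complex of the two partners at ωB97M-V/def2-TZVP//B3LYP-D3(BJ)/def2-SVP in the gas phase lies 6.7 kcal/mol over the calculated value. Where does the step end? The path closes with a -85.1 kcal/mol reaction energy in electronic energy between the minima at the two ends of the path at ωB97M-V/def2-TZVP//B3LYP-D3(BJ)/def2-SVP in the gas phase.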